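What do the two molecules of this step look like, atom by atom, and which bonds differ between them?

Let us read the drawing together: `Brc1ccc(-c2ccc[c:3]([N+:7]#[C-:8])c2)cc1>>Brc1ccc(-c2ccc[c:3]([C:8]#[N:7])c2)cc1`.

The step drawn here, read from left to right, is a rearrangement of an isocyanide to a nitrile.

Start with what surrounds the reacting atoms. C3 is a carbon of a benzene ring, and each of its two ring neighbours carries one hydrogen. The isocyano group on C3 stands meta to the single bond that joins this ring to a second benzene ring, and that second ring bears a bromine para to the same single bond. The reactant is therefore a bromobiphenyl with an isocyano group on its other ring.

Now look closely at the group itself. In the reactant, C3 is bonded to N7, and N7 is joined to C8 by a triple bond. N7 carries a formal positive charge and C8 a formal negative charge. C8 stands at the end of the group, with N7 as its sole neighbour.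

The product is an isomer of the reactant, a nitrile. Here C3 is bonded to C8, and C8 is joined to N7 by a triple bond, which makes this a cyano group with N7 at its end. Neither N7 nor C8 carries a formal charge on this side of the arrow.

The new bond on the product side is C3-C8, between the ring carbon and the carbon of the group. The bond that is gone is C3-N7, between the same ring carbon and the nitrogen. C8 has two neighbours in the product, C3 and N7, and N7 has C8 as its sole neighbour.

The geometries come from B3LYP-D3(BJ)/def2-SVP and stay the same at both levels; the energies are electronic, in the gas phase; a reaction energy is the difference between the reactant and the product, each at its lowest located minimum.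

At B3LYP-D3(BJ)/def2-SVP this step's reaction energy is -19.2 kcal/mol; at ωB97M-V/def2-TZVP it is -19.6 kcal/mol; the shift is -0.4 kcal/mol.

Among the 192 steps counted for this class, the same change of level shifts the reaction energy by -0.5 kcal/mol in the median, by -0.6 kcal/mol to -0.3 kcal/mol in eight of ten; among those counted, this step lies inside that span.

On a further step of the class, the estimate of the reaction energy at ωB97M-V/def2-TZVP is the value at B3LYP-D3(BJ)/def2-SVP less 0.5 kcal/mol, usually to within 0.2 kcal/mol, that span's farthest reach from its median; the margin tells how well the one level can stand in for the other in this class, not how accurate either is.

Worked on this step, -19.2 kcal/mol less 0.5 kcal/mol makes -19.7 kcal/mol; the calculation at ωB97M-V/def2-TZVP has -19.6 kcal/mol; the difference, 0.1 kcal/mol, is inside the margin.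

How often such an estimate holds was counted on some computed cases of the class; for further cases it may hold less often.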